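We start with the reactant side as drawn, `C=[C-:4][N+:1]([C:9]#N)=[CH2:8]`: a nitrogen with a formal positive charge that carries a cyano group, a double bond to a terminal methylene and a single bond to a vinyl carbon with a formal negative charge. The product side is `C=[C:4]([C:9]#N)[N:1]=[CH2:8]`, where the cyano group sits on that vinyl carbon and the nitrogen is neutral. One bond forms, C4-C9, and one bond breaks, N1-C9.

The Wiberg bond orders (IAO basis, at B3LYP-D3(BJ)/def2-SVP) of the bonds that change, each at the reactant end of the path, at the transition state and at the product end: C4-C9 0.02, 0.50, 1.06; N1-C9 1.06, 0.87, 0.01; C8-N1 1.41, 1.57, 1.94.

C9 is the carbon of the cyano group, and in the drawing it is held by the nitrogen on one side and by the vinyl carbon on the other. In the computed bond orders, of the bonds that form or break, C4-C9, which forms, has come furthest at the transition state, 46% of its change in bond order, and N1-C9, which breaks, least, 18%.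

Over the bonds that form or break (C4-C9 and N1-C9), and not over those that only change their order, the synchronicity at the transition state comes to 0.56; at 1 all of them would have gone through the same share of their change in bond order.

The IAO charges on the labelled atoms, at B3LYP-D3(BJ)/def2-SVP, in e, again at the reactant end of the path, the transition state and the product end: C4 -0.15, -0.04, 0.08; C9 0.23, 0.17, 0.13; N1 0.04, 0.01, -0.22; C8 -0.24, -0.18, -0.08.

C4 is the vinyl carbon that the drawing gives the formal negative charge; it is joined to N1 and carries the terminal methylene of the vinyl group. For the labelled atoms we find that among the labelled atoms C4 has become more positive by 0.11 e on the way to the transition state, more than any other.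

Of the whole shift in charge on the labelled atoms the larger part lies after the transition state.

For the passage of the cyano group from nitrogen to the neighbouring carbon, the calculation gives a barrier of 22.6 kcal/mol in electronic energy above the minimum at the reactant end of the path at ωB97M-V/def2-TZVP//B3LYP-D3(BJ)/def2-SVP in the gas phase.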